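`CC(C)(C)[C:3]([CH2:4][O:2][CH:1]=[CH2:6])=[CH2:5]`

In both reactants an allyl vinyl ether is drawn, and the two differ only in the group on C3: a tert-butyl group in `CC(C)(C)[C:3]([CH2:4][O:2][CH:1]=[CH2:6])=[CH2:5]`, a bromine atom in `Br[C:3]([CH2:4][O:2][CH:1]=[CH2:6])=[CH2:5]`. C3 is the middle carbon of the allyl part, bonded to C4 and to C5. C4 carries the oxygen O2, and C5 is the free methylene end. In the step O2-C4 breaks and C6-C5 forms, which gives `CC(C)(C)[C:3](=[CH2:4])[CH2:5][CH2:6][CH:1]=[O:2]` and `Br[C:3](=[CH2:4])[CH2:5][CH2:6][CH:1]=[O:2]`. C3 itself is an end of neither of these two bonds; it stands next to an atom of each. The reacting atoms form a ring of six atoms at the transition state, a boat in both members.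

The forecaster reasoned that a group on such a carbon should have only a weak electronic effect on the barrier. It reasoned that the comparison would turn on how each group finds room in the boat. The bromine atom was expected to leave its neighbours undisturbed. The methyl groups of the tert-butyl group were expected to come close to the hydrogens on C4, C5 and C6. The forecaster concluded that the bromo member would pass the boat more easily, and that the gap would stay limited.

As the convention for the energies, what follows is electronic energy at ωB97M-V/def2-TZVP on geometries from B3LYP-D3(BJ)/def2-SVP in the gas phase wherever nothing else is named, with each barrier counted from the reactant at its lowest located minimum. On the order of the two barriers: the blind forecast that the bromo member would have the lower barrier holds: the barrier in electronic energy above the reactant at its lowest located minimum at ωB97M-V/def2-TZVP//B3LYP-D3(BJ)/def2-SVP in the gas phase for the bromo member, 36.5 kcal/mol, is lower than that for the tert-butyl member, 38.4 kcal/mol. The barrier in electronic energy above the reactant at its lowest located minimum at ωB97M-V/def2-TZVP//B3LYP-D3(BJ)/def2-SVP in the gas phase of the bromo member lies 1.9 kcal/mol below that of the tert-butyl member. As to the size of that gap, the blind forecast of 2.0 kcal/mol for the gap by which the bromo member would lie below the other, both barriers taken in electronic energy above the reactant at its lowest located minimum at ωB97M-V/def2-TZVP//B3LYP-D3(BJ)/def2-SVP in the gas phase, came out 0.1 kcal/mol too large, which counts as a hit.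

Next come the two transition states; by bond order is meant the Wiberg bond order in the IAO basis, at B3LYP-D3(BJ)/def2-SVP. The bond that ends beside the varied group on the oxygen side is O2-C4, and the calculation finds that the share of its change in bond order that O2-C4 has made at the transition state of the tert-butyl member, 59%, is larger than that at the transition state of the bromo member, 52%. Within one member, at the transition state of the tert-butyl member, C6-C5 is less advanced than O2-C4. For the other measures of bond change, the two members are about the same in the mean share of their change in bond order that the two forming and breaking bonds have made and the share of its change in bond order that C6-C5 has made, all at the transition state. On how evenly the bonds change, the synchronicity at the transition state of the bromo member, 0.77, is larger than that at the transition state of the tert-butyl member, 0.67. Along the path, the transition state is central in both members. For the end of the step, the reaction energy in electronic energy between the separate, relaxed molecules of the two sides at ωB97M-V/def2-TZVP//B3LYP-D3(BJ)/def2-SVP in the gas phase for the tert-butyl member, -17.2 kcal/mol, is higher than that for the bromo member, -18.7 kcal/mol. At the level of the geometries themselves, the barrier in electronic energy above the reactant at its lowest located minimum at B3LYP-D3(BJ)/def2-SVP in the gas phase for the tert-butyl member, 32.2 kcal/mol, and that for the bromo member, 31.6 kcal/mol, are about the same.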